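I start with what is drawn. One molecule is `C[C:3](O)=[O:6]`. C3 carries a methyl group, a hydroxyl group and the doubly bonded O6. The other molecule is `N[CH:1]=[CH2:2]`. C1 carries the amino group and one hydrogen, and C2 is the methylene end of the double bond.

Now the product, `C[C@:3]1(O)[O:6][C@H:1](N)[CH2:2]1`. C3 is joined to C2 there, and O6 is joined to C1. C3-C2 forms. O6-C1 forms. C1-C2 drops to a single bond. C3-O6 drops to a single bond. The methyl and hydroxyl groups stay on C3, the amino group stays on C1. At the saddle point the reacting atoms C1, C2, C3 and O6 form a ring of four atoms.

I fix the geometries next. The saddle point and the minima on both sides were optimised at B3LYP-D3(BJ)/def2-SVP, in the gas phase. Every other level is a single point on those geometries.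

What do I want to know? How high is the climb? How does the number move when the level changes?

I need a convention for the energies: unless something else is named, an energy here is an electronic energy at B3LYP-D3(BJ)/def2-SVP in the gas phase, and a barrier is counted from the separated molecules.

I take the geometry's own level as my reference. There the calculation gives a 40.7 kcal/mol barrier in electronic energy above the separated molecules at B3LYP-D3(BJ)/def2-SVP in the gas phase.

Next I keep the functional and the basis set and ask about the dispersion term. Leaving it out, the calculation gives a 45.7 kcal/mol barrier in electronic energy above the separated molecules at B3LYP/def2-SVP//B3LYP-D3(BJ)/def2-SVP in the gas phase. For the term itself the calculation finds that at B3LYP-D3(BJ)/def2-SVP, in electronic energy, the D3(BJ) dispersion term lowers the barrier, counted from the separated molecules, by 4.9 kcal/mol.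

Then I change functional and basis set. The calculation gives a 39.8 kcal/mol barrier in electronic energy above the separated molecules at M06-2X/def2-TZVP//B3LYP-D3(BJ)/def2-SVP in the gas phase. Against the reference, the calculation finds that going from B3LYP-D3(BJ)/def2-SVP to M06-2X/def2-TZVP//B3LYP-D3(BJ)/def2-SVP, in electronic energy in the gas phase, moves the barrier, counted from the separated molecules, by 1.0 kcal/mol, which counts as about the same.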